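I read the drawing: `C/[CH:5]=[N+:4](/C)[O-:3].C[C:7](C(F)(F)F)=[CH2:2]>>C[C@H:5]1[N:4](C)[O:3][C@:7](C)(C(F)(F)F)[CH2:2]1`. C5 carries a methyl group and one hydrogen, and it is double-bonded to N4. N4 carries a methyl group and O3. N4 bears the formal positive charge, and O3 bears the formal negative charge. On the other partner, C7 carries a methyl group and a trifluoromethyl group. C2 is a bare methylene end.

As drawn, from left to right, this step is a 1,3-dipolar cycloaddition of a nitrone to an alkene.

I commit to the bond changes. The new bonds are C5-C2 and O3-C7. C5-N4 drops to a single bond. C2-C7 drops to a single bond. The product is a ring of five atoms: C5, N4, O3, C7 and C2.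

How high is the climb? The forecaster reasoned that the trifluoromethyl group would make the alkene electron poor. It argued that this should help the contact with the oxygen end. Against that, the forecaster argued that the methyl group on C5 and the quaternary carbon forming at C7 would resist the approach. The forecaster judged that an alkene with both groups on one carbon would be a somewhat reluctant partner.

And the overall energy? The forecaster reasoned that trading a pi bond of the alkene and the pi system of the dipole for two new sigma bonds should be clearly downhill. It thought that the substituted ring carbons and the trifluoromethyl group should offset part of that gain.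

Now I fix the convention: the level is ωB97M-V/def2-TZVP//B3LYP-D3(BJ)/def2-SVP in the gas phase, the energies are given in electronic energy and a barrier is counted from the separated molecules, unless something else is named. I begin with the bare saddle point, and the calculation gives a 13.2 kcal/mol barrier in electronic energy above the separated molecules at ωB97M-V/def2-TZVP//B3LYP-D3(BJ)/def2-SVP in the gas phase. The blind forecast of 15.0 kcal/mol for the barrier in electronic energy above the separated molecules at ωB97M-V/def2-TZVP//B3LYP-D3(BJ)/def2-SVP in the gas phase proved 1.8 kcal/mol too high, which counts as a hit.

I take the kinds of energy one at a time. With zero-point energy I arrive at a 14.7 kcal/mol barrier in electronic energy with zero-point energy above the separated molecules at ωB97M-V/def2-TZVP//B3LYP-D3(BJ)/def2-SVP in the gas phase. Enthalpy is my next stop, with a 14.0 kcal/mol barrier in enthalpy above the separated molecules at ωB97M-V/def2-TZVP//B3LYP-D3(BJ)/def2-SVP in the gas phase. Then I turn to free energy and find a 28.4 kcal/mol barrier in free energy (harmonic, 1 atm) above the separated molecules at ωB97M-V/def2-TZVP//B3LYP-D3(BJ)/def2-SVP in the gas phase.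

The low modes need a word. Grimme's treatment gives each vibration an entropy between that of a harmonic oscillator and that of a free rotor, the softer vibrations standing closer to the rotor, while zero-point energy and enthalpy stay harmonic. With that treatment I have a 28.6 kcal/mol barrier in free energy (low modes after Grimme, 1 atm) above the separated molecules at ωB97M-V/def2-TZVP//B3LYP-D3(BJ)/def2-SVP in the gas phase.

The standard state is my last switch. The harmonic treatment now yields a 26.5 kcal/mol barrier in free energy (harmonic, 1 M) above the separated molecules at ωB97M-V/def2-TZVP//B3LYP-D3(BJ)/def2-SVP in the gas phase. The treatment after Grimme yields a 26.7 kcal/mol barrier in free energy (low modes after Grimme, 1 M) above the separated molecules at ωB97M-V/def2-TZVP//B3LYP-D3(BJ)/def2-SVP in the gas phase.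

Now I ask where the step leads. The path ends with a reaction energy that comes to -28.0 kcal/mol in electronic energy between the minima at the two ends of the path at ωB97M-V/def2-TZVP//B3LYP-D3(BJ)/def2-SVP in the gas phase. I also note a reaction energy that comes to -22.4 kcal/mol in electronic energy between the minima at the two ends of the path at B3LYP-D3(BJ)/def2-SVP in the gas phase. Last I take a reaction energy that comes to -32.9 kcal/mol in electronic energy between the separate, relaxed molecules of the two sides at ωB97M-V/def2-TZVP//B3LYP-D3(BJ)/def2-SVP in the gas phase. The blind forecast of -21.0 kcal/mol for the reaction energy in electronic energy between the separate, relaxed molecules of the two sides at ωB97M-V/def2-TZVP//B3LYP-D3(BJ)/def2-SVP in the gas phase proved 11.9 kcal/mol too high.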